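`CC[CH:4]=[N+:1]=[N-:3].FC(F)(F)[C:5]#[C:7]C(F)(F)F>>CC[C@@H:4]1[N:1]=[N:3][C:7](C(F)(F)F)=[C:5]1C(F)(F)F`

`C[CH:4]=[N+:1]=[N-:3].FC(F)(F)[C:5]#[C:7]C(F)(F)F>>C[C@@H:4]1[N:1]=[N:3][C:7](C(F)(F)F)=[C:5]1C(F)(F)F`

The pair shown is made of two reactions of a single class: each time, from left to right as drawn, a 1,3-dipolar cycloaddition of a diazo compound to an alkyne.

The single change between the two structures is the group on C4: an ethyl group in the ethyl member, a methyl group in the methyl member. The left-hand side of each reaction holds two separate molecules. One is the diazo compound, in which C4 is doubly bonded to N1 and N1 is doubly bonded to N3, with a formal positive charge on N1 and a formal negative charge on N3. The other is an alkyne with a triple bond between C5 and C7 and a trifluoromethyl group on each of these two carbons. The right-hand side of each reaction holds one molecule, a five-membered ring made up of C4, N1, N3, C7 and C5, and it carries no formal charges. Two bonds form in both members: C4-C5 and N3-C7. C4-N1 drops to a single bond. C5-C7, a triple bond on the left-hand side, is a double bond on the right-hand side. The group that differs sits directly on C4, an atom whose bonds change. On the left-hand side, C4 is the carbon end of the diazo unit. On the right-hand side, C4 is the ring atom bonded to both N1 and C5.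

The four numbers rest on the structures optimised at B3LYP-D3(BJ)/def2-SVP; gas phase and electronic energy are common to the four reaction energies; one definition serves both members: right-hand side less left-hand side, taken between the separate, relaxed molecules of the two sides; which member has the lower, that is the more negative, reaction energy is said only for differences above 1.0 kcal/mol. The ethyl member's reaction energy at B3LYP/def2-SVP amounts to -56.0 kcal/mol, the methyl member's to -55.8 kcal/mol; neither is named as the lower, since 0.2 kcal/mol is too close to call. The ethyl member has a reaction energy of -64.6 kcal/mol at B3LYP-D3(BJ)/def2-SVP, the methyl member one of -63.2 kcal/mol; the difference comes to 1.4 kcal/mol, and the lower value belongs to the ethyl member. The methyl member's reaction energy less the ethyl member's equals the energy of an exchange on paper, in which the methyl member's reaction runs forwards and the ethyl member's backwards. The step from B3LYP/def2-SVP to B3LYP-D3(BJ)/def2-SVP changes the reaction energy of the ethyl member by -8.6 kcal/mol and that of the methyl member by -7.4 kcal/mol: the difference goes from +0.2 kcal/mol to +1.4 kcal/mol, a change of 1.2 kcal/mol. Within the class (566 counted pairs from 491 reactions), a reaction energy shifts by 6.8 kcal/mol in the median, a difference by 0.8 kcal/mol (sizes only); eight in ten differences change by 1.6 kcal/mol at most; a lower member can be named at B3LYP/def2-SVP in 415 pairs: at B3LYP-D3(BJ)/def2-SVP the same member is lower in 372, the other in 7, and the call is too close in 36; this pair was itself counted for the class. In the case of one more pair from this class, carry the difference at B3LYP/def2-SVP over unchanged; eight times out of ten the difference at B3LYP-D3(BJ)/def2-SVP lies within 1.6 kcal/mol of that; in 372 of the 415 ranked pairs the lower member stays the same; a difference changes by 0.8 kcal/mol in the median, a reaction energy on its own shifts by 6.8 kcal/mol: at least twice as much; the 1.6 kcal/mol reflects how the differences scatter, not how accurate either level is. In this pair the difference changes by 1.2 kcal/mol, within the rule's 1.6 kcal/mol; no ranking can be given at B3LYP/def2-SVP; at B3LYP-D3(BJ)/def2-SVP the ethyl member is the lower.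

How often such an estimate holds was counted on some computed cases of the class; for further cases it may hold less often.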